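`Clc1ccc(/[N:5]=[CH:1]/[CH:9]=[CH:8]\[CH3:7])cc1`

Which bonds have to be made and broken here, H7-N5 and H7-C7? Read them off the reaction as drawn: `Clc1ccc(/[N:5]=[CH:1]/[CH:9]=[CH:8]\[CH3:7])cc1>>Clc1ccc([NH:5]/[CH:1]=[CH:9]\[CH:8]=[CH2:7])cc1`.

As drawn, from left to right, this step is a [1,5] sigmatropic shift of hydrogen from a methyl group, cis to the imine carbon and facing the lone pair of nitrogen, to the nitrogen of a 1-azadiene, giving a dienamine.

Take the reactant. What is it? An imine: N5 is double-bonded to C1, and N5 carries a para-chlorophenyl group as its other substituent. C1 bears one hydrogen and is joined by a single bond to C9. C9 is double-bonded to C8, each with one hydrogen of its own, and C8 holds the methyl carbon C7, which carries H7 and two further hydrogens. Four carbons thus run from C1 to C7.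

Where does H7 go? From C7 to N5: H7-C7 breaks and H7-N5 forms. Along the chain between those two atoms, C7-C8 rises to a double bond, C8-C9 drops to a single bond, C9-C1 rises to a double bond, and C1-N5 drops to a single bond.

What is new in the product? You find an N-H bond at N5, which now bears the former H7, the aryl ring and C1, and a methylene end at C7, with two hydrogens.

Measured from the reactant at its lowest located minimum, the two barriers share one level, B3LYP-D3(BJ)/def2-SVP, which also gave geometries and harmonic frequencies; the gas counts as ideal, 1 atm, 298.15 K; in this class one molecule passes through the saddle point. Three terms lead from the electronic barrier to the free energy of activation: zero-point energy, thermal enthalpy, and minus the temperature times the entropy, each as a change. This step's barrier goes from 26.5 kcal/mol in electronic energy to 24.8 kcal/mol in free energy: by -1.7 kcal/mol. Over 193 counted steps of the class: a median correction of -1.8 kcal/mol, -2.2 kcal/mol to -1.2 kcal/mol for four in five; this step's correction lies inside that range. Taking 1.8 kcal/mol off the electronic barrier of each of these steps gave the one in free energy to within 0.6 kcal/mol in at least four cases in five: the margin to keep. Here: 24.7 kcal/mol with the median correction, 24.8 kcal/mol by the calculation: 0.1 kcal/mol apart, inside the margin.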